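`CC(=O)/[CH:2]=[N+:1](/C)[O-:7].C[C:9]#[C:4]C(F)(F)F`

Let us take this case bond by bond. Two new bonds have to be made: C2-C9 forms and O7-C4 forms. You can read the rest off the drawn structures. The partners are `CC(=O)/[CH:2]=[N+:1](/C)[O-:7]` and `C[C:9]#[C:4]C(F)(F)F`, and what comes out is `CC(=O)[C@@H:2]1[N:1](C)[O:7][C:4](C(F)(F)F)=[C:9]1C`. In the starting material C2 and N1 share a double bond, N1 carries a formal positive charge and a methyl group, and O7 carries the formal negative charge. C2 also holds an acetyl group. In the other molecule C9 and C4 are joined by a triple bond; C9 bears a methyl group and C4 bears the trifluoromethyl group. C2-N1 drops to a single bond, and the triple bond of the alkyne ends as a double bond inside the new ring. That ring has five members: C2, N1, O7, C4 and C9.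

What is open, then? How high is the climb? Where on the path does the top lie? And do the two new bonds grow side by side, or does one of them run on its own schedule?

You need two conventions to follow the path. For the energies, the level is B3LYP-D3(BJ)/def2-SVP in the gas phase and the energies are given in electronic energy, unless something else is named; a barrier is counted from the complex of the two partners. For the bonding, the charges are IAO charges and the bond orders are of Wiberg's kind, in the IAO basis.

Now walk along from the reactant end. Keep your eye on the two gaps that must close, the one from carbon to carbon and the one from oxygen to carbon, and on the energy beside them. On the way up you find this: 26% into the stretch of the path in which the bonds change, the electronic energy at B3LYP-D3(BJ)/def2-SVP in the gas phase stands at 12.8 kcal/mol above the complex of the two partners; C2-C9 is 2.52 Å long (bond order 0.12), O7-C4 is 2.24 Å long (0.15).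

Where is the top? In the calculation, the transition state comes at 47% of the stretch of the path in which the bonds change. The reacting atoms form a ring of five atoms there, with the acetyl carbonyl group s-trans to the reacting C2-N1 double bond. How high is it? The path's own level yields a barrier in electronic energy above the complex of the two partners at B3LYP-D3(BJ)/def2-SVP in the gas phase that comes to 16.5 kcal/mol. Single-point energies on the same geometries give a barrier in electronic energy above the complex of the two partners at ωB97M-V/def2-TZVP//B3LYP-D3(BJ)/def2-SVP in the gas phase that comes to 17.3 kcal/mol.

Move on past the top and look at the same two distances again, and at what bond orders go with them. On the product side, 75% into the stretch of the path in which the bonds change, the electronic energy at B3LYP-D3(BJ)/def2-SVP in the gas phase stands at 1.9 kcal/mol above the complex of the two partners; C2-C9 is 1.86 Å long (bond order 0.71), O7-C4 is 1.70 Å long (0.74).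

That leaves the question of sequence. Is there an order between the two new bonds? To settle it you follow each bond order across the whole stretch, and the computed result is that along the path C2-C9 and O7-C4 change together.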